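`C[CH:2]([CH3:5])[S@:1](C)=[N:7]C(=O)c1ccncc1`

The sulfur atom S1 of `C[CH:2]([CH3:5])[S@:1](C)=[N:7]C(=O)c1ccncc1` carries three groups: a methyl group, an isopropyl group attached through C2, and the nitrogen N7, to which it is drawn doubly bonded. N7 in turn bears an acyl group, a carbonyl joined to a six-membered pyridine ring at the position opposite the ring nitrogen. C2 holds two methyl groups; one of them is labelled C5, and H5 is one of its hydrogens. The atoms N7, S1, C2, C5 and H5 are thus connected in one chain, with N7 at one end and H5 at the other. The step is drawn as `C[CH:2]([CH3:5])[S@:1](C)=[N:7]C(=O)c1ccncc1>>C[CH:2]=[CH2:5].C[S:1][NH:7]C(=O)c1ccncc1`. Reading the two sides against each other, H5-C5 breaks, C2-S1 breaks and H5-N7 forms, so two bonds break and one forms. C5-C2 rises to a double bond, which gives propene, and S1-N7 drops to a single bond, while the sulfur keeps its methyl group and N7 keeps its acyl group. The step drawn here, read from left to right, is a syn elimination of a sulfilimine over five centres, the nitrogen taking the beta hydrogen, giving an alkene and a sulfenamide.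

How high does the saddle point of this step lie above the reactant, and what figure does each level give for it? What energy separates the two sides at each level? The saddle point and the minima on both sides were optimised at B3LYP-D3(BJ)/def2-SVP, and each other level named below is a single point on those geometries. Here the level is B3LYP-D3(BJ)/def2-SVP in the gas phase, energies are told in electronic energy and a barrier is measured from the reactant at its lowest located minimum, save where something else is named. The calculation gives this step a barrier that comes to 24.7 kcal/mol in electronic energy above the reactant at its lowest located minimum at B3LYP-D3(BJ)/def2-SVP in the gas phase. The first of the single points yields a barrier that comes to 27.1 kcal/mol in electronic energy above the reactant at its lowest located minimum at B3LYP/6-31G(d)//B3LYP-D3(BJ)/def2-SVP in the gas phase. The second brings a barrier that comes to 26.5 kcal/mol in electronic energy above the reactant at its lowest located minimum at PBE0-D3(BJ)/def2-SVP//B3LYP-D3(BJ)/def2-SVP in the gas phase. The third returns a barrier that comes to 35.0 kcal/mol in electronic energy above the reactant at its lowest located minimum at ωB97M-V/def2-TZVP//B3LYP-D3(BJ)/def2-SVP in the gas phase.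

Now the two sides of the drawn equation, propene and the sulfenamide against the sulfilimine. The calculation finds a reaction energy that comes to 1.9 kcal/mol in electronic energy between the separate, relaxed molecules of the two sides at B3LYP-D3(BJ)/def2-SVP in the gas phase. The first single point assigns the step a reaction energy that comes to -2.6 kcal/mol in electronic energy between the separate, relaxed molecules of the two sides at B3LYP/6-31G(d)//B3LYP-D3(BJ)/def2-SVP in the gas phase. The second assigns it a reaction energy that comes to 6.0 kcal/mol in electronic energy between the separate, relaxed molecules of the two sides at PBE0-D3(BJ)/def2-SVP//B3LYP-D3(BJ)/def2-SVP in the gas phase. The third assigns it a reaction energy that comes to 5.2 kcal/mol in electronic energy between the separate, relaxed molecules of the two sides at ωB97M-V/def2-TZVP//B3LYP-D3(BJ)/def2-SVP in the gas phase.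

What remains is the shift of the barrier against the level of the optimisation, taken in the same sequence. For the first single point, in electronic energy in the gas phase, the change from B3LYP-D3(BJ)/def2-SVP to B3LYP/6-31G(d)//B3LYP-D3(BJ)/def2-SVP raises the barrier, counted from the reactant at its lowest located minimum, by 2.4 kcal/mol. For the second, in electronic energy in the gas phase, the change from B3LYP-D3(BJ)/def2-SVP to PBE0-D3(BJ)/def2-SVP//B3LYP-D3(BJ)/def2-SVP raises the barrier, counted from the reactant at its lowest located minimum, by 1.8 kcal/mol. For the third, in electronic energy in the gas phase, the change from B3LYP-D3(BJ)/def2-SVP to ωB97M-V/def2-TZVP//B3LYP-D3(BJ)/def2-SVP raises the barrier, counted from the reactant at its lowest located minimum, by 10.3 kcal/mol.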